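`C[CH:3](C)[S:8][S@@:2](C)=[O:4]`

You have two methyl groups on C3 and one methyl group on S2, with S8 between C3 and S2: `C[CH:3](C)[S:8][S@@:2](C)=[O:4]>>C[C:3](C)=[S:8].C[S:2][OH:4]`. As drawn, from left to right, this step is a syn elimination of a thiosulfinate over five centres, giving a thiocarbonyl compound and a sulfenic acid. What does the reactant hold? C3 also carries H3, and with its two methyl groups it forms an isopropyl group on S8. S2 is a stereocentre and carries O4 through a double bond. Where does H3 end up? On O4: H3-O4 forms and H3-C3 breaks. And the link between the two sulfur atoms? S8-S2 breaks, which gives two molecules. C3-S8 rises to a double bond, the new thiocarbonyl group of the one product, and S2-O4 drops to a single bond, with O4 now the hydroxyl oxygen on S2 in the other. At the saddle point, C3, S8, S2, O4 and H3 stand as a ring of five atoms. Both barriers count from the reactant at its lowest located minimum, at B3LYP-D3(BJ)/def2-SVP in the gas phase, with geometries and harmonic frequencies of that level; in this class one molecule passes through the saddle point. The zero-point energy is the vibrational energy left at absolute zero; the saddle point's share less the starting point's is added to the electronic barrier. With zero-point energy the barrier of this step reads 12.3 kcal/mol, in electronic energy 16.3 kcal/mol: they differ by the correction, -4.0 kcal/mol. -3.6 kcal/mol is the median correction over 32 of the class's steps, and -3.7 kcal/mol to -3.3 kcal/mol holds four in five of them; the step told here lies under that range. An estimate for a further step of the class: its electronic barrier with 3.6 kcal/mol taken off, give or take 0.3 kcal/mol; at least four counted steps in five bear that out. Checked on this step itself: 12.7 kcal/mol from the rule, 12.3 kcal/mol from the calculation, a distance of 0.4 kcal/mol, outside the margin. Oxidised sulfur needs a larger basis than def2-SVP. B3LYP-D3(BJ)/def2-SVP puts this step's electronic barrier too low: on the same geometries ωB97M-V/def2-TZVP gives 29.3 kcal/mol.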